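How high is the barrier when the tert-butyl radical adds to this substrate, and how far apart are the two reacting carbons at the transition state?

Let us begin with the drawing: `c1(OC(=O)C)c2c(c(cc1)OC(=O)C)cc(cc2)CC[C@H]1[C:8](=[CH2:6])C(C[C@H]2[C@@](C)(C(OC)=O)CCC[C@@]21C)=O.[C:5](C)(C)C>>C(Oc1ccc(c2c1cc(CC[C@H]1[C:8](C(=O)C[C@H]3[C@](CCC[C@]13C)(C(=O)OC)C)[CH2:6][C:5](C)(C)C)cc2)OC(=O)C)(=O)C`. C6 is a methylene carbon, double-bonded to the ring carbon C8. C8 has a ketone carbonyl on one side and, on the other, a ring carbon bearing a two-carbon chain to the acetate-substituted naphthalene. C5 carries three methyl groups and the unpaired electron. The bond C6-C5 forms, and C6-C8 falls to a single bond. In the product as drawn, the unpaired electron sits on C8.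

The change drawn is an attack of a carbon radical on the unsubstituted end of an alkene that bears a carbonyl group.

What would one expect here? The forecaster reasoned that a carbon-carbon sigma bond would replace a pi bond and that the new radical would be stabilised. It expected an early transition state with a long forming bond. The forecaster thought the tert-butyl radical should be strongly nucleophilic, and that the carbonyl group should lower the acceptor orbital of the alkene. It expected polar charge transfer to favour an early geometry too. The forecaster judged that this polar matching should keep the electronic barrier down for separated partners. It reasoned that dispersion would hold the partners together against the large substrate, and that this attraction would add to the barrier. It argued that stiffening of the soft modes between the partners should also cost some entropy.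

Now the forming bond. The computation yields C6-C5 measuring 2.43 Å at the saddle point, beside C6-C8 measuring 1.35 Å at the saddle. The guess of 2.33 Å for C6-C5 proved 0.10 Å too short. Beside these pictures stand C6-C8 at 1.33 Å at the path's reactant end and C6-C8 at 1.49 Å at the path's product end. The new bond shows C6-C5 at 1.56 Å at the product end.

That brings us to your question about height. Gas-phase free energy (298 K and 1 atm, Grimme's treatment of low modes) is meant, counted from the complex of the two partners. Both energies and geometries come from a neural network potential named OrbMol v2. For this step the calculation arrives at a barrier that comes to 4.8 kcal/mol. The blind forecast of 7.0 kcal/mol for the barrier proved 2.2 kcal/mol too high. Across the whole step, the computed result is a reaction energy that comes to -23.4 kcal/mol between the path's two minima. The barrier counts from one arrangement and conformer of the partners, and a lower one may exist. The potential approximates ωB97M-V with def2-TZVPD.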